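Here is our problem. Take the reaction `Cl[c:7]1[cH:3]cc[c:8]([O:10][CH2:1][CH:11]=[CH2:6])[cH:5]1>>Cl[C:7]1=[CH:3]C=C[C:8](=[O:10])[C@H:5]1[CH2:6][CH:11]=[CH2:1]`, treated at B3LYP-D3(BJ)/def2-SVP in the gas phase. What is the barrier in enthalpy, counted from the minimum at the reactant end of the path, and how long is each forming or breaking bond at the transition state?

Let us read the structures. In `Cl[c:7]1[cH:3]cc[c:8]([O:10][CH2:1][CH:11]=[CH2:6])[cH:5]1` an allyl group hangs on the ring oxygen through the methylene carbon. In `Cl[C:7]1=[CH:3]C=C[C:8](=[O:10])[C@H:5]1[CH2:6][CH:11]=[CH2:1]` the oxygen has become a carbonyl oxygen, and the allyl group now sits on the ring carbon between the carbonyl carbon and the chlorine-bearing carbon, attached through its other end. So C5-C6 forms and O10-C1 breaks. The six reacting atoms close a ring at the saddle point, and the calculation finds it as a boat.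

Does all this happen in a single event? At this level the path runs in one stage. Which of the two bonds has moved further at the top? The calculation gives this: O10-C1 has come 72% of the way from its reactant to its product Wiberg bond order at the transition state, while C5-C6 has come 36% of the way from its reactant to its product Wiberg bond order. Where does the saddle point lie along the path? Here the transition state is central.

Now the energies. This level of theory gives a barrier of 34.5 kcal/mol in enthalpy above the minimum at the reactant end of the path, and alongside it a reaction energy of 9.7 kcal/mol in enthalpy.

To sum up, the barrier is 34.5 kcal/mol in enthalpy, counted from the reactant, at B3LYP-D3(BJ)/def2-SVP in the gas phase. At the saddle point C5-C6 is 2.26 Å and O10-C1 is 2.18 Å.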